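`C=[C:6](C)[C:1](C)(N)[CH2:2][N:7](N)N`

Let us start with what sits on the atoms we care about. C1 is a quaternary carbon: it carries a methyl group and an amino group, and its other two bonds go to C2 and to C6. C6 is an alkene carbon with a methyl group and a terminal methylene. C2 is a methylene, and on its far side stands N7, which carries two amino groups of its own. We write the reaction on the board as `C=[C:6](C)[C:1](C)(N)[CH2:2][N:7](N)N>>C[C:1](N)=[CH2:2].C=[C:6](C)[N:7](N)N`. Reading across the arrow, we see that N7-C6 forms, C6-C1 breaks, N7-C2 breaks, and C1-C2 rises to a double bond. The four reacting atoms C6, C1, C2 and N7 form a ring of four atoms in the transition state.

What would one expect from these structures alone? The forecaster reasoned that a ring of four reacting atoms would be an awkward arrangement for a single event. It reasoned that the barrier would have to pay for breaking a carbon-carbon single bond in that arrangement. It thought the overall step would not be strongly driven. The amino group on C1 should stabilise positive charge at C1 as C6-C1 stretches. The forecaster reasoned that N7 would be a good nucleophile. It pictured N7 reaching over to C6 with N7-C2 still intact. The forecaster concluded that N7-C6 would change before N7-C2. It assumed that N7-C2 would let go only beyond the saddle point. The forecaster pictured two stages passed through a single saddle point. It judged that the transition state would be central.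

With that on the board, we walk the path from its reactant end, and we need our conventions in place. What follows is electronic energy at B3LYP-D3(BJ)/def2-SVP in the gas phase wherever nothing else is named, with each barrier counted from the minimum at the reactant end of the path. Charges are IAO charges and bond orders are Wiberg bond orders in the IAO basis.

Take a point on the climb and look at the forming bond between N7 and C6, at the C6-C1 bond next to it, and at N7-C2 on the other side of the ring. At 26% of the stretch of the path in which the bonds change the electronic energy at B3LYP-D3(BJ)/def2-SVP in the gas phase is 46.4 kcal/mol above the minimum at the reactant end of the path, with N7-C6 at 1.81 Å (bond order 0.42), C6-C1 at 1.70 Å (0.86), N7-C2 at 1.49 Å (0.94).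

Now we go on to the top of the climb. Where along the path does it stand? The transition state lies at 63% of the stretch of the path in which the bonds change. And how high is it? The climb comes out as a 67.4 kcal/mol barrier in electronic energy above the minimum at the reactant end of the path at B3LYP-D3(BJ)/def2-SVP in the gas phase. Next to it stands a 74.0 kcal/mol barrier in electronic energy above the minimum at the reactant end of the path at ωB97M-V/def2-TZVP//B3LYP-D3(BJ)/def2-SVP in the gas phase. On the height of the climb, the blind forecast of 42.0 kcal/mol for the barrier in electronic energy above the minimum at the reactant end of the path at B3LYP-D3(BJ)/def2-SVP in the gas phase came out 25.4 kcal/mol too low.

Let us stay at the saddle point for a moment. How do the three bonds stand against one another there? At the transition state, N7-C6 and C6-C1 are about equally far along, and at the transition state, N7-C6 is further along than N7-C2. C6-C1 is further along than N7-C2 at the transition state. The blind forecast that the transition state would be central does not hold: judged by how far the bond changes have come, the transition state is late.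

Do the bonds move together or one after the other? We take the whole stretch now and mark one place on it for each bond. N7-C6 reaches half of its change at 34% of the stretch of the path in which the bonds change; C6-C1 reaches half of its change at 49% of that stretch; N7-C2 reaches half of its change at 69% of that stretch. As to the sequence, the blind forecast that N7-C6 would change before N7-C2 along the path holds: along the path N7-C6 changes before N7-C2. The forecast that the path would run in two stages does not hold: the path has a single stage.

One point beyond the saddle point remains for us to look at, and we keep our eyes on the same three bonds. At 76% of the stretch of the path in which the bonds change the electronic energy at B3LYP-D3(BJ)/def2-SVP in the gas phase is 61.7 kcal/mol above the minimum at the reactant end of the path, with N7-C6 at 1.50 Å (bond order 0.92), C6-C1 at 2.45 Å (0.10), N7-C2 at 1.90 Å (0.35). The point at 76% of that stretch is not the path's end: its energy stands 63.5 kcal/mol above the minimum at the product end of the path. The step has a reaction energy of -1.8 kcal/mol in electronic energy between the minima at the two ends of the path at B3LYP-D3(BJ)/def2-SVP in the gas phase. This step's reaction energy is better taken from ωB97M-V/def2-TZVP, which on the same geometries gives +4.0 kcal/mol. In electronic energy the step is therefore uphill, not downhill.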